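`COC[CH2:6][CH2:2][S@:8](C)=[O:9]`

A: Start on the left of the arrow. C6 carries H6, a second hydrogen and a methoxymethyl group, and it is bonded to C2, a methylene carbon. C2 is bonded to S8, the stereocentre of the molecule, and S8 holds a methyl group and O9, drawn with a double bond to sulfur. The whole step is `COC[CH2:6][CH2:2][S@:8](C)=[O:9]>>COC[CH:6]=[CH2:2].C[S:8][OH:9]`.

B: Read me the right-hand side.

A: C6 and C2 are joined by a double bond in `[CH2:2]=[CH:6]COC`, which keeps the methoxymethyl group. S8 stands in `C[S:8][OH:9]` with its methyl group and O9, and the former H6 is bonded to O9. H6-O9 forms, H6-C6 and C2-S8 break, C6-C2 rises to a double bond, and S8-O9 drops to a single bond. The step drawn here, read from left to right, is a sulfoxide syn elimination.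

B: Then take me along the path, from the reactant end.

A: The level is B3LYP-D3(BJ)/def2-SVP in the gas phase and the energies are given in electronic energy, unless something else is named; a barrier is counted from the minimum at the reactant end of the path. Bond orders are Wiberg bond orders in the IAO basis. Look at H6-O9, H6-C6 and C2-S8 here: at 2% of the stretch of the path in which the bonds change the electronic energy at B3LYP-D3(BJ)/def2-SVP in the gas phase is 3.8 kcal/mol above the minimum at the reactant end of the path, with H6-O9 at 2.00 Å (bond order 0.05), H6-C6 at 1.11 Å (0.89), C2-S8 at 1.94 Å (0.81).

B: Where does the transition state lie?

A: The transition state lies at 47% of the stretch of the path in which the bonds change.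

B: How high is the barrier there?

A: The climb comes out as a 20.7 kcal/mol barrier in electronic energy above the minimum at the reactant end of the path at B3LYP-D3(BJ)/def2-SVP in the gas phase. Beside it stands a 32.6 kcal/mol barrier in electronic energy above the minimum at the reactant end of the path at ωB97M-V/def2-TZVP//B3LYP-D3(BJ)/def2-SVP in the gas phase.

B: Do H6-C6 and H6-O9 change together or one after the other?

A: Along the path H6-C6 and H6-O9 change together. Along the path the bonds change in one stage.

B: How do H6-C6 and H6-O9 compare at the transition state?

A: H6-C6 and H6-O9 are about equally far along at the transition state.

B: And H6-C6 against C2-S8 at that point?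

A: H6-C6 and C2-S8 are about equally far along at the transition state.

B: How far have the forming and breaking bonds come at the transition state?

A: The three forming and breaking bonds have made 51% of their change in bond order at the transition state, on average: by that measure (under 40% early, over 60% late) it is central; where it lies on the way, in per cent of the stretch, is another measure.

B: What has become of H6-O9, H6-C6 and C2-S8 on the other side of the transition state?

A: At 50% of the stretch of the path in which the bonds change the electronic energy at B3LYP-D3(BJ)/def2-SVP in the gas phase is 19.2 kcal/mol above the minimum at the reactant end of the path, with H6-O9 at 1.13 Å (bond order 0.57), H6-C6 at 1.48 Å (0.30), C2-S8 at 2.42 Å (0.34). At 50% of that stretch the path is not yet at its end: the energy there lies 17.6 kcal/mol above the minimum at the product end of the path. The calculation gives a reaction energy in electronic energy between the minima at the two ends of the path at B3LYP-D3(BJ)/def2-SVP in the gas phase that comes to 1.6 kcal/mol. Oxidised sulfur needs a larger basis than def2-SVP. With the geometries unchanged, a better level, ωB97M-V/def2-TZVP, gives this step a reaction energy of +10.7 kcal/mol.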